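I start with what the forecaster could see: the structures, the bonds that change, the level and the medium. What it could not see was any number from the calculation. I pin the structures down before anything else. The step as drawn is `COC(=O)C[N+:2](=[CH2:3])[O-:8].CO[CH:9]=[CH2:4]>>COC(=O)C[N:2]1[CH2:3][CH2:4][C@H:9](OC)[O:8]1`. The step drawn here, read from left to right, is a 1,3-dipolar cycloaddition of a nitrone to an alkene. Partner A is `[CH2:3]=[N+:2]([O-:8])CC(=O)OC`, which bears N2, C3 and O8, and partner B is `[CH2:4]=[CH:9]OC`, which bears C4 and C9.

I read the drawing atom by atom. In partner A, N2 carries the positive formal charge. It is doubly bonded to C3 and singly bonded to O8, and O8 carries the negative formal charge. N2 also bears a methylene arm that ends in the ester group. In partner B, C9 bears the methoxy group and is doubly bonded to C4. Two bonds form: C3-C4 and O8-C9. C3-N2 drops to a single bond. C4-C9 drops to a single bond. The product ring has five atoms: N2, C3, C4, C9 and O8.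

Now the forecaster's line of thought. The forecaster reasoned that the methoxy group on C9 would push density onto C4. It reasoned that C4 would then be the nucleophilic end of partner B. The forecaster judged the ester group on the arm to be a mild inductive acceptor. It expected partner A to be a somewhat better electron acceptor for that, and it expected the barrier to sit a little lower. The forecaster reasoned that the filled orbital of partner B would meet the empty orbital of partner A. That empty orbital was thought to have its largest coefficient on C3. The forecaster concluded that C3-C4 should be the shorter forming bond and O8-C9 clearly the longer. It guessed a figure for each of the two lengths. It guessed a figure for the barrier above the complex of the two partners. The forecaster reasoned that long forming bonds and only mildly pyramidalized partners would mean an early transition state.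

Now the calculation, one item at a time. I settle the geometry, then the bonding, then the charge, then the energy. I keep to that sequence and commit to each step before the next.

Geometry comes now. My yardstick is C3-C4 measuring 1.54 Å at the product end of the path. The saddle point then shows C3-C4 measuring 2.14 Å at the transition state. The forecast of 2.15 Å for C3-C4 came out 0.01 Å too long, which counts as a hit.

Now the other forming bond. Its yardstick is O8-C9 measuring 1.42 Å at the product end of the path. The optimised saddle point has O8-C9 measuring 2.27 Å at the transition state. The forecast of 2.40 Å for O8-C9 came out 0.13 Å too long, which counts as a hit.

Next, the bonding itself. Bond orders are Wiberg bond orders in the IAO basis and charges are IAO charges, at B3LYP-D3(BJ)/def2-SVP. The two new links stand at C3-C4 with a bond order of 0.41 at the transition state and O8-C9 with a bond order of 0.26. The bonds already present in the partners stand at C3-N2 with a bond order of 1.37, C4-C9 with a bond order of 1.49 and N2-O8 with a bond order of 1.19. I convert the new links to progress. C3-C4 has covered 41% of the way to its product bond order. O8-C9 has covered 27% of the way to its product bond order. On average the two forming bonds stand at 34% of their change in bond order. The blind forecast that the transition state would be early holds: this is an early transition state. One more point on the path. Along the path the bonds change in one stage.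

Does charge cross between the partners at the saddle point? Partner B has given up 0.09 e of charge at the transition state, and partner A has taken up 0.09 e of charge at the transition state. The orbitals come next. Partner A has the HOMO of partner A at -6.3 eV at B3LYP-D3(BJ)/def2-SVP and the LUMO of partner A at -0.9 eV at B3LYP-D3(BJ)/def2-SVP. Partner B has the HOMO of partner B at -6.1 eV at B3LYP-D3(BJ)/def2-SVP and the LUMO of partner B at 0.7 eV at B3LYP-D3(BJ)/def2-SVP. The gap from the HOMO of partner B to the LUMO of partner A at B3LYP-D3(BJ)/def2-SVP, 5.2 eV, is smaller than the gap from the HOMO of partner A to the LUMO of partner B at B3LYP-D3(BJ)/def2-SVP, 7.0 eV.

That leaves the energy, and I fix its terms before I quote a figure. Energies are given in electronic energy at ωB97M-V/def2-TZVP//B3LYP-D3(BJ)/def2-SVP in the gas phase and a barrier is counted from the complex of the two partners, unless something else is named. Bending both partners into the saddle geometry has a price. The electronic distortion energy of partner B at B3LYP-D3(BJ)/def2-SVP in the gas phase, 8.9 kcal/mol, is smaller than that of partner A, 15.0 kcal/mol. Against that price stands an electronic interaction energy of -22.3 kcal/mol between the two distorted partners at the transition state at B3LYP-D3(BJ)/def2-SVP in the gas phase. For the step from end to end I write down a reaction energy of -36.9 kcal/mol at ωB97M-V/def2-TZVP//B3LYP-D3(BJ)/def2-SVP in the gas phase, in electronic energy, between the minima at the two ends of the path.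

Last, the height of the climb. With the saddle point and the minima on both sides kept as optimised at B3LYP-D3(BJ)/def2-SVP, the barrier in electronic energy above the complex of the two partners in the gas phase comes to 10.9 kcal/mol at B3LYP-D3(BJ)/def2-SVP, 11.7 kcal/mol at B3LYP/6-31G(d), 14.6 kcal/mol at ωB97X-D/6-311+G(d,p), 13.0 kcal/mol at ωB97X-D/def2-SVP and 14.6 kcal/mol at ωB97M-V/def2-TZVP. The blind forecast of 13.0 kcal/mol for the barrier in electronic energy above the complex of the two partners at ωB97M-V/def2-TZVP//B3LYP-D3(BJ)/def2-SVP in the gas phase came out 1.6 kcal/mol too low, which counts as a hit.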